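Start with the groups on the reacting atoms in this reaction: `c1ccc([C:4]#[N+:8][S-:5])cc1.Brc1ccc([CH:9]=[CH2:2])cc1>>Brc1ccc([C@@H:9]2[C:4](c3ccccc3)=[N:8][S:5][CH2:2]2)cc1`. Partner A is `[S-:5][N+:8]#[C:4]c1ccccc1`, which bears C4, S5 and N8, and partner B is `[CH2:2]=[CH:9]c1ccc(Br)cc1`, which bears C2 and C9. What do you see on each reacting atom? In partner A, C4 carries a phenyl ring and is triply bonded to N8, which carries S5; the drawing puts a formal plus charge on N8 and a formal minus charge on S5. In partner B, C9 carries a phenyl ring with bromine on it, and C2 is a bare methylene end.

As drawn, from left to right, this step is a 1,3-dipolar cycloaddition of a nitrile sulfide to an alkene.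

Which bonds change? C4-C9 and S5-C2 form. C9-C2 drops to a single bond, and C4-N8 drops to a double bond. The product is a five-membered ring. So what should you ask? How far has each new bond come at the saddle point, which partner gives electrons, and what does it cost to bend each partner into shape?

The optimised saddle point has a single imaginary frequency of 386i cm-1. Its forming bonds span 2.25 Å for C4-C9 and 2.54 Å for S5-C2 at the transition state. Where do they finish? The calculation has a C4-C9 distance of 1.54 Å at the product end of the path and an S5-C2 distance of 1.85 Å.

Bond orders come next, and the bond orders are of Wiberg's kind, in the IAO basis and the charges are IAO charges, at B3LYP-D3(BJ)/def2-SVP. How far has each forming bond come? C4-C9 stands at 30% of its change in bond order at the transition state, and S5-C2 stands at 37% of its change in bond order. Where does that place the saddle point between the two ends? On average the two forming bonds stand at 33% of their change in bond order, and the transition state is early. And the shape of the path? The path has a single stage.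

Which way do electrons go? Partner A has given up 0.07 e of charge at the transition state, and partner B has taken up 0.07 e of charge at the transition state.

Now for the energies. Here the level is ωB97M-V/def2-TZVP//B3LYP-D3(BJ)/def2-SVP in the gas phase, energies are told in electronic energy and a barrier is measured from the separated molecules, save where something else is named. What does the bending cost? The electronic distortion energy of partner B at B3LYP-D3(BJ)/def2-SVP in the gas phase, 6.5 kcal/mol, is smaller than that of partner A, 18.8 kcal/mol. Against that cost stands an electronic interaction energy of -23.2 kcal/mol between the two distorted partners at the transition state at B3LYP-D3(BJ)/def2-SVP in the gas phase.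

How high is the climb? You get a barrier of 5.3 kcal/mol in electronic energy above the separated molecules at ωB97M-V/def2-TZVP//B3LYP-D3(BJ)/def2-SVP in the gas phase. And where does the step end? It closes with a reaction energy that comes to -50.9 kcal/mol in electronic energy between the separate, relaxed molecules of the two sides at ωB97M-V/def2-TZVP//B3LYP-D3(BJ)/def2-SVP in the gas phase.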